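The forecaster reasoned from `O=C1CC[N+:4](=[CH2:6])[N-:9]1.CO[CH:8]=[CH2:2]>>CO[C@H:8]1[N:9]2C(=O)CC[N:4]2[CH2:6][CH2:2]1` that the methylene carbon C6 on the positive nitrogen N4 should be the electrophilic end of one molecule. It reasoned that the terminal alkene carbon C2 should be the nucleophilic end of the other.

The step drawn here, read from left to right, is a 1,3-dipolar cycloaddition of an azomethine imine to an alkene.

Partner A is `[CH2:6]=[N+:4]1CCC(=O)[N-:9]1`, which bears N4, C6 and N9, and partner B is `[CH2:2]=[CH:8]OC`, which bears C2 and C8. Partner A carries a five-membered ring with a carbonyl group next to the negative nitrogen N9. Partner B carries its methoxy group on C8. Two bonds must form, C6-C2 and N9-C8, and the product has two five-membered rings that share a nitrogen-nitrogen bond.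

The forecaster pictured the methoxy oxygen pushing electron density onto C2. It expected C8 to carry some positive character. The forecaster reasoned that C6-C2 should therefore be the shorter forming bond at the transition state. The forecaster expected N9-C8 to lag, with a less nucleophilic nitrogen meeting an oxygen-stabilised carbon. The forecaster judged that the carbonyl should stabilise the dipole and leave it reactive. It reasoned that the enol ether should meet this dipole readily. The forecaster inferred its barrier from that pairing. The forecaster argued that two sigma bonds gained for two pi bonds should make the step strongly exothermic. It concluded that the transition state should lie early with long forming bonds.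

Does the calculation find one event or several? The path has a single stage, and the saddle point has a single imaginary frequency of 396i cm-1.

How long is C6-C2 at that saddle point? The path runs on to a C6-C2 distance of 1.53 Å at the product end of the path, and the saddle point itself has a C6-C2 distance of 2.06 Å at the transition state. The forecast of 2.20 Å for C6-C2 proved 0.14 Å too long, which counts as a hit.

The same question goes to N9-C8. Closure of the ring brings an N9-C8 distance of 1.46 Å at the product end of the path, while the saddle point has an N9-C8 distance of 2.49 Å at the transition state. The forecast of 2.60 Å for N9-C8 proved 0.11 Å too long, which counts as a hit.

By bond order is meant the Wiberg bond order in the IAO basis, by charge the IAO charge, at B3LYP-D3(BJ)/def2-SVP. How far have the two forming bonds come at the saddle point? The structure shows C6-C2 with a bond order of 0.46 at the transition state and N9-C8 with a bond order of 0.21. C6-C2 has covered 45% of the way to its product bond order, and N9-C8 has covered 21% of the way to its product bond order. The two forming bonds have made 33% of their change in bond order on average. The blind forecast that the transition state would be early holds: this is an early transition state.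

Which of the two is in front? At the transition state, C6-C2 is further along than N9-C8. The calculation assigns a synchronicity of 0.64 at the transition state. Along the path C6-C2 changes before N9-C8. Then the motion across the saddle point. C6-C2 makes up 81% of the stretching of the two forming bonds in the imaginary mode, and N9-C8 makes up 19% of the stretching of the two forming bonds in the imaginary mode.

What becomes of the two double bonds of the reactants? C6-N4 drops to a single bond in the product, and C2-C8 drops to a single bond too. The computed saddle point has C6-N4 with a bond order of 1.35 at the transition state and C2-C8 with a bond order of 1.45.

The energies come next. Unless something else is named, an energy here is an electronic energy at ωB97M-V/def2-TZVP on geometries from B3LYP-D3(BJ)/def2-SVP in the gas phase and a barrier is counted from the separated molecules. The path computed for this step runs through the endo saddle point, though the exo one is lower in energy. Which pair of frontier orbitals lies closer? The molecules bring the HOMO of partner A at -6.2 eV at B3LYP-D3(BJ)/def2-SVP and the LUMO of partner A at -1.7 eV at B3LYP-D3(BJ)/def2-SVP. Beside them stand the HOMO of partner B at -6.1 eV at B3LYP-D3(BJ)/def2-SVP and the LUMO of partner B at 0.7 eV at B3LYP-D3(BJ)/def2-SVP. The gap from the HOMO of partner A to the LUMO of partner B at B3LYP-D3(BJ)/def2-SVP, 6.9 eV, is larger than the gap from the HOMO of partner B to the LUMO of partner A at B3LYP-D3(BJ)/def2-SVP, 4.4 eV. Electron density moves accordingly at the saddle point: partner B has given up 0.13 e of charge at the transition state, and partner A has taken up 0.13 e of charge at the transition state.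

What does the saddle-point shape cost each partner? The electronic distortion energy of partner B at B3LYP-D3(BJ)/def2-SVP in the gas phase, 11.2 kcal/mol, is smaller than that of partner A, 15.0 kcal/mol. The two then meet with an electronic interaction energy of -22.5 kcal/mol between the two distorted partners at the transition state at B3LYP-D3(BJ)/def2-SVP in the gas phase. The 15.0 kcal/mol of electronic energy to distort partner A, the 11.2 kcal/mol of electronic energy to distort partner B and the electronic interaction energy of -22.5 kcal/mol between them add up to the barrier of 3.7 kcal/mol in electronic energy above the separated molecules at B3LYP-D3(BJ)/def2-SVP in the gas phase.

How much is released over the whole step? The two sides differ by a -46.6 kcal/mol reaction energy in electronic energy between the separate, relaxed molecules of the two sides at ωB97M-V/def2-TZVP//B3LYP-D3(BJ)/def2-SVP in the gas phase.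

What changes with a surrounding continuum? At B3LYP-D3(BJ)/def2-SVP, in electronic energy, the SMD (solvation model based on density) continuum model of toluene in place of the gas phase raises the barrier, counted from the separated molecules, by 1.7 kcal/mol. At B3LYP-D3(BJ)/def2-SVP, in electronic energy, the SMD (solvation model based on density) continuum model of acetonitrile in place of the gas phase raises the barrier, counted from the separated molecules, by 4.0 kcal/mol.

Last, the height of the climb at each level.

With the saddle point and the minima on both sides kept as optimised at B3LYP-D3(BJ)/def2-SVP, the barrier in electronic energy above the separated molecules in the gas phase comes to 3.7 kcal/mol at B3LYP-D3(BJ)/def2-SVP, 6.9 kcal/mol at PBE0-D3(BJ)/def2-TZVP, 8.2 kcal/mol at ωB97X-D/6-311+G(d,p), 10.6 kcal/mol at ωB97X-D/def2-TZVP and 9.7 kcal/mol at ωB97M-V/def2-TZVP. The blind forecast of 12.0 kcal/mol for the barrier in electronic energy above the separated molecules at ωB97M-V/def2-TZVP//B3LYP-D3(BJ)/def2-SVP in the gas phase proved 2.3 kcal/mol too high.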